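What happens when `CC(C)/[CH:3]=[S+:5]/[O-:1]` meets `c1csc([CH:4]=[CH2:6])c1`, and which ring comes out of it?

Let us start with the bonds. Two new bonds have to form, and they can be paired in two ways: C3-C4 with O1-C6, or C3-C6 with O1-C4. Nothing breaks as drawn, but C3-S5 drops to a single bond, and C4-C6 drops to a single bond too.

Now look at what each atom carries. C3 bears the isopropyl group and is joined to S5, and S5 to O1. C4 bears the thiophene ring, and C6 is the methylene end. One pairing is drawn `CC(C)/[CH:3]=[S+:5]/[O-:1].c1csc([CH:4]=[CH2:6])c1>>CC(C)[C@@H:3]1[S:5][O:1][CH2:6][C@@H:4]1c1cccs1`: C4, the substituted carbon, lands on C3, and O1 goes to C6. The other is drawn `CC(C)/[CH:3]=[S+:5]/[O-:1].c1csc([CH:4]=[CH2:6])c1>>CC(C)[C@H:3]1[S:5][O:1][C@@H:4](c2cccs2)[CH2:6]1`: C4 lands on O1, and C3 goes to C6. Either way the drawn product holds a ring of five atoms, with S5 bonded to O1 inside it.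

Each pairing then comes in two shapes, endo and exo, and that gives four paths by name: the endo substituted carbon at carbon path to `CC(C)[C@@H]1SOC[C@@H]1c1cccs1`, the exo substituted carbon at carbon path to `CC(C)[C@H]1SOC[C@@H]1c1cccs1`, the endo substituted carbon at oxygen path to `CC(C)[C@@H]1C[C@H](c2cccs2)OS1` and the exo substituted carbon at oxygen path to `CC(C)[C@@H]1C[C@@H](c2cccs2)OS1`. All four start from the same two molecules, and at each transition state the reacting atoms form a ring of five atoms.

Three things are open. How far has each new bond come at each transition state? How high is each barrier? And what sets the transition states apart?

The bond orders are of Wiberg's kind, in the IAO basis and the charges are IAO charges, at B3LYP-D3(BJ)/def2-SVP. The transition state is early in all four paths. Take the carbon pairing in its endo form: C3-C4 has covered 33% of the way to its product bond order at the transition state of the endo substituted carbon at carbon path, and O1-C6 has covered 45% of the way to its product bond order. Then its exo form: C3-C4 has covered 33% of the way to its product bond order at the transition state of the exo substituted carbon at carbon path, and O1-C6 has covered 43% of the way to its product bond order. Now the oxygen pairing in its endo form: C3-C6 has covered 45% of the way to its product bond order at the transition state of the endo substituted carbon at oxygen path, and O1-C4 has covered 18% of the way to its product bond order. Then its exo form: C3-C6 has covered 46% of the way to its product bond order at the transition state of the exo substituted carbon at oxygen path, and O1-C4 has covered 21% of the way to its product bond order.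

Now the barriers. Barriers are counted from the separated molecules; unless something else is named they are given in electronic energy, in the gas phase, at ωB97M-V/def2-TZVP//B3LYP-D3(BJ)/def2-SVP. Across the four paths, in rising order of the barrier in electronic energy above the separated molecules at ωB97M-V/def2-TZVP//B3LYP-D3(BJ)/def2-SVP in the gas phase: the endo substituted carbon at oxygen path, 16.1 kcal/mol; the exo substituted carbon at oxygen path, 17.3 kcal/mol, and the endo substituted carbon at carbon path, 18.1 kcal/mol, about the same; the exo substituted carbon at carbon path, 20.2 kcal/mol. The levels tried part ways on the verdict: a share of them name another path. Of the two paths at oxygen, the endo substituted carbon at oxygen path is favoured over the exo substituted carbon at oxygen path, of the paths computed, and the barrier in electronic energy above the separated molecules at ωB97M-V/def2-TZVP//B3LYP-D3(BJ)/def2-SVP in the gas phase of the exo substituted carbon at oxygen path lies 1.2 kcal/mol above that of the endo substituted carbon at oxygen path. Set beside the endo path at carbon, the barrier in electronic energy above the separated molecules at ωB97M-V/def2-TZVP//B3LYP-D3(BJ)/def2-SVP in the gas phase of the endo substituted carbon at oxygen path lies 2.0 kcal/mol below that of the endo substituted carbon at carbon path. Set beside the exo path at carbon, the barrier in electronic energy above the separated molecules at ωB97M-V/def2-TZVP//B3LYP-D3(BJ)/def2-SVP in the gas phase of the endo substituted carbon at oxygen path lies 4.1 kcal/mol below that of the exo substituted carbon at carbon path.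

Back at the oxygen pairing, which of the two new bonds has come further? At the transition state of the endo substituted carbon at oxygen path, C3-C6 is further along than O1-C4, and at the transition state of the exo substituted carbon at oxygen path, C3-C6 is further along than O1-C4.

Now the reaction energies. In rising order of the reaction energy in electronic energy between the separate, relaxed molecules of the two sides at ωB97M-V/def2-TZVP//B3LYP-D3(BJ)/def2-SVP in the gas phase: the endo substituted carbon at oxygen path, -34.7 kcal/mol, and the exo substituted carbon at oxygen path, -34.4 kcal/mol, about the same; the exo substituted carbon at carbon path, -33.1 kcal/mol, and the endo substituted carbon at carbon path, -33.0 kcal/mol, about the same. Does the reaction energy go along with the barrier here?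

Among the four paths, in every pair that differs in both, the lower barrier in electronic energy above the separated molecules at ωB97M-V/def2-TZVP//B3LYP-D3(BJ)/def2-SVP in the gas phase goes with the lower reaction energy between the separate, relaxed molecules of the two sides; in two further pairs the barrier differs though the reaction energy does not.

Next comes the charge on O1. In rising order of the charge on O1 at the transition state: the endo substituted carbon at oxygen path, -0.76 e, and the exo substituted carbon at oxygen path, -0.75 e, about the same; the endo substituted carbon at carbon path, -0.67 e, and the exo substituted carbon at carbon path, -0.67 e, about the same. Does that charge go along with the barrier?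

Among the four paths, in every pair that differs in both, the lower barrier in electronic energy above the separated molecules at ωB97M-V/def2-TZVP//B3LYP-D3(BJ)/def2-SVP in the gas phase goes with the more negative charge on O1 at the transition state; in two further pairs the barrier differs though that charge does not.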